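The drawing comes first: `n1c2c([nH][c:4]1[CH2:7]Oc1ccc(cc1)Cl)ccc(c2)C(OC)=O.c1cccc2c1C([N:8]([O:5])C2=O)=O>>c1cc(ccc1Cl)O[CH:7][c:4]1[nH]c2ccc(C(=O)OC)cc2n1.[OH:5][N:8]1C(=O)c2c(cccc2)C1=O`. In the substrate, C7 is a methylene carbon bonded to C4 of the benzimidazole ring and to an ether oxygen that carries a chlorine-bearing aryl ring. C4 stands between the two ring nitrogens, and an ester group sits on the benzene ring of the benzimidazole. In the phthalimide oxyl, O5 is the radical oxygen on N8, and N8 carries a carbonyl group on each side. The C7-H7 bond breaks and the H7-O5 bond forms.

The drawing shows a hydrogen atom transfer to the phthalimide N-oxyl radical.

The forecaster was shown the drawings, the changing bonds, the method and the questions, and no number. The forecaster reasoned that the new radical at C7 should spread into the benzimidazole and gain from the ether oxygen's lone pair. It expected the C7-H7 bond to be considerably weaker than an ordinary benzylic one. The forecaster thought that the new oxygen-hydrogen bond should be unusually strong because the two carbonyl groups would withdraw electron density. It assumed an electrophilic oxyl radical and a polar transition state with partial positive charge at C7. The ether oxygen should help that transition state, while the ester-bearing ring should offset this somewhat. The forecaster reasoned that delocalisation in the forming radical should be incomplete at the transition state and that this would cost energy.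

The forecaster pictured a transition state close to central. It expected H7-O5 to be the shorter of the two partial bonds because oxygen-hydrogen bonds should be intrinsically shorter.

The computed saddle point shows an H7-O5 distance of 1.22 Å and C7-H7 at 1.32 Å in the transition state. For scale, the calculation returns C7-H7 measuring 1.09 Å at the reactant end and H7-O5 at 0.97 Å in the path's last minimum. The blind guess of 1.23 Å for H7-O5 in the transition structure is 0.01 Å longer than the calculated value. On the breaking bond, the forecast of 1.28 Å for C7-H7 is 0.04 Å shorter than the calculated value.

Beside the transferring hydrogen, the computed structures show a C4-C7 length of 1.49 Å at the start of the path, C4-C7 at 1.46 Å in the transition state and C4-C7 at 1.40 Å at the product end. The phthalimide oxyl has N8-O5 of length 1.25 Å at the path's reactant end, N8-O5 at 1.32 Å at the saddle and N8-O5 at 1.37 Å at the product end of the path.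

How high is the climb? The scale is gas-phase electronic energy, from the complex of both partners. Behind both energies and geometries stands a neural network potential, OrbMol v2. The potential imitates ωB97M-V with def2-TZVPD. Electronic energies were corrected by a small network trained on related steps at the potential's target DFT level. The calculation shows a 22.1 kcal/mol barrier. The blind guess of 11.0 kcal/mol for the barrier lies 11.1 kcal/mol under the calculated value. The start is one located arrangement of the partners, in one conformer, which need not be the lowest.

And where does the step finish? Here the computation returns a 6.4 kcal/mol reaction energy from the first minimum to the last, with the products together as one complex. Electronic energies hold no zero-point energy, and a hydrogen moves in this step.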